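I start with what is drawn. The first partner is `[CH:6]#[N+:9][CH2-:7]`. It is a chain of three heavy atoms. C6 is the end carbon, with one hydrogen and a triple bond to N9. N9 sits in the middle and has the formal positive charge. C7 is the methylene end and has the formal negative charge. The second partner is `CC(=O)N(C)[C:8](C)=[CH2:2]`. Its alkene has two different ends. C8 carries a methyl group and the amide nitrogen, and it has no hydrogen. C2 is a bare methylene carbon. The amide nitrogen also bears a methyl group and an acetyl group.

I see a fork. The chain can close onto the alkene in two ways. On path 2, C6-C8 forms and C7-C2 forms, which is `[CH:6]#[N+:9][CH2-:7].CC(=O)N(C)[C:8](C)=[CH2:2]>>CC(=O)N(C)[C@:8]1(C)[CH:6]=[N:9][CH2:7][CH2:2]1`. On path 1, C6-C2 forms and C7-C8 forms, which is `[CH:6]#[N+:9][CH2-:7].CC(=O)N(C)[C:8](C)=[CH2:2]>>CC(=O)N(C)[C@@:8]1(C)[CH2:7][N:9]=[CH:6][CH2:2]1`. Each path makes two new carbon-carbon bonds. On both, C8-C2 drops to a single bond and C6-N9 drops to a double bond. Each product is a five-membered cyclic imine. The two differ only in which chain end reached which alkene carbon.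

Now I retell what was expected from the structures alone. The forecaster reasoned that the amide nitrogen would push density through C8 onto C2. It thought that C2 would be the nucleophilic alkene carbon and that C8 would tolerate positive character best. It reasoned that the electrophilic site of the chain would lie on C6 and the nucleophilic one on C7, which is probably mistaken: in a simple nitrile ylide like this one, the nucleophilic end is usually the nitrile carbon, C6. From its own premise, the forecaster argued that path 1 would match C2 with C6 and C8 with C7. On the same premise, it reasoned that path 2 would pair like with like. It thought that the methyl and amide groups on C8 would hinder the approach on path 2. The forecaster expected that path 1 would have the lower barrier.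

Now the barriers. Unless something else is named, an energy here is an electronic energy at ωB97M-V/def2-TZVP on geometries from B3LYP-D3(BJ)/def2-SVP in the gas phase, and a barrier is counted from the separated molecules. The blind forecast that path 1 would have the lower barrier does not hold: the barrier in electronic energy above the separated molecules at ωB97M-V/def2-TZVP//B3LYP-D3(BJ)/def2-SVP in the gas phase on path 2, 10.6 kcal/mol, and that on path 1, 11.0 kcal/mol, are about the same.

I put the two numbers next to each other. The barrier in electronic energy above the separated molecules at ωB97M-V/def2-TZVP//B3LYP-D3(BJ)/def2-SVP in the gas phase of path 1 and that of path 2 lie 0.4 kcal/mol apart, which counts as about the same. Path 2 and path 1 lie too close to name a winner.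

Next I go to the saddle points themselves. Bond orders are Wiberg bond orders in the IAO basis and charges are IAO charges, at B3LYP-D3(BJ)/def2-SVP. Where on the way from reactants to product does each saddle point sit? The transition state is early in both paths.

I take the two forming bonds of each path in turn. At the transition state of path 2, C7-C2 and C6-C8 are about equally far along. At the transition state of path 1, C6-C2 and C7-C8 are about equally far along. The two paths are about the same in the mean share of their change in bond order that the two forming bonds have made, the charge on C6, the charge on C7 and the synchronicity, all at the transition state.

What remains to look at is the pair of alkene carbons. Path 2 shows 0.09 e on C8 at the transition state of path 2 and -0.33 e on C2. Path 1 shows 0.05 e on C8 at the transition state of path 1 and -0.31 e on C2.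

Now the two products. The reaction energy in electronic energy between the separate, relaxed molecules of the two sides at ωB97M-V/def2-TZVP//B3LYP-D3(BJ)/def2-SVP in the gas phase on path 2, -71.2 kcal/mol, is higher than that on path 1, -72.9 kcal/mol.

I make one last comparison of the two barriers. The barrier in electronic energy above the separated molecules at B3LYP-D3(BJ)/def2-SVP in the gas phase on path 2, 7.8 kcal/mol, and that on path 1, 7.8 kcal/mol, are about the same.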